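How high is the barrier of this step, and which number do I quote for it?

Start with what sits on the reacting atoms in `[F:9][C:2][F:6].CC(C)CC(C)(C)[C:7]#[CH:1]>>CC(C)CC(C)(C)[C:7]1=[CH:1][C@:2]1([F:9])[F:6]`. C2 carries the two fluorines, F9 and F6, and nothing else. C1 is one end of the triple bond and carries a single hydrogen. C7 is the other end, and its neighbour is a carbon with two methyl groups and an isobutyl chain. Two bonds form, C2-C1 and C2-C7. The right-hand side holds a three-membered ring.

The step drawn here, read from left to right, is an addition of a singlet carbene to an alkyne (a cyclopropene forms).

Before any numbers, look at what a forecaster made of these structures. The forecaster reasoned that the fluorines would donate into the empty p orbital of the carbene and leave it sluggish. It expected a true barrier for that reason. It also argued that a triple bond would be a poorer nucleophile than a double bond. The forecaster thought the alkyl group on C7 would help bonding at C1 and add a mild penalty. For the energy of the whole step, the forecaster reasoned that turning a pi bond and a divalent carbon into two sigma bonds would release energy. It expected the small ring and the stable carbene to take back part of that gain.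

Now the calculation. Take one convention first: unless something else is named, barriers are counted from the separated molecules and given in electronic energy, in the gas phase, at ωB97M-V/def2-TZVP//B3LYP-D3(BJ)/def2-SVP. The saddle point stands at a 10.7 kcal/mol barrier in electronic energy above the separated molecules at ωB97M-V/def2-TZVP//B3LYP-D3(BJ)/def2-SVP in the gas phase. The blind forecast of 11.0 kcal/mol for the barrier in electronic energy above the separated molecules at ωB97M-V/def2-TZVP//B3LYP-D3(BJ)/def2-SVP in the gas phase turned out 0.3 kcal/mol too high, which counts as a hit.

That is the first of several correct answers to your question. Zero-point energy is the vibrational energy that a molecule keeps even in its lowest state. With this term included, the calculation has an 11.5 kcal/mol barrier in electronic energy with zero-point energy above the separated molecules at ωB97M-V/def2-TZVP//B3LYP-D3(BJ)/def2-SVP in the gas phase. Enthalpy comes next, with an 11.0 kcal/mol barrier in enthalpy above the separated molecules at ωB97M-V/def2-TZVP//B3LYP-D3(BJ)/def2-SVP in the gas phase. The step to free energy brings a 23.0 kcal/mol barrier in free energy (harmonic, 1 atm) above the separated molecules at ωB97M-V/def2-TZVP//B3LYP-D3(BJ)/def2-SVP in the gas phase. A different treatment of the low modes brings a 23.6 kcal/mol barrier in free energy (low modes after Grimme, 1 atm) above the separated molecules at ωB97M-V/def2-TZVP//B3LYP-D3(BJ)/def2-SVP in the gas phase. The standard state is the last term, with a 21.1 kcal/mol barrier in free energy (harmonic, 1 M) above the separated molecules at ωB97M-V/def2-TZVP//B3LYP-D3(BJ)/def2-SVP in the gas phase. For the low-mode treatment, the same standard state gives a 21.7 kcal/mol barrier in free energy (low modes after Grimme, 1 M) above the separated molecules at ωB97M-V/def2-TZVP//B3LYP-D3(BJ)/def2-SVP in the gas phase.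

So far every count has started from the separated molecules. The two partners also form a complex at the reactant end of the path, and that minimum is a starting point of its own. This zero yields a 14.0 kcal/mol barrier in electronic energy above the complex of the two partners at ωB97M-V/def2-TZVP//B3LYP-D3(BJ)/def2-SVP in the gas phase. The low-mode free energy there comes to a 15.8 kcal/mol barrier in free energy (low modes after Grimme, 1 atm) above the complex of the two partners at ωB97M-V/def2-TZVP//B3LYP-D3(BJ)/def2-SVP in the gas phase. Counted from the complex of the two partners the barrier in electronic energy at B3LYP-D3(BJ)/def2-SVP in the gas phase is 5.0 kcal/mol higher than counted from the separated molecules. Keep basis-set superposition in mind: with a double-zeta basis, partners that sit close use each other's basis functions, so the complex and the saddle point both come out a few kcal/mol too low relative to the separated molecules.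

What remains is where the step leads. The path ends with a reaction energy of -48.4 kcal/mol in electronic energy between the minima at the two ends of the path at ωB97M-V/def2-TZVP//B3LYP-D3(BJ)/def2-SVP in the gas phase. Its two ends also carry a reaction energy of -54.0 kcal/mol in electronic energy between the minima at the two ends of the path at B3LYP-D3(BJ)/def2-SVP in the gas phase. The separated species give a reaction energy of -51.9 kcal/mol in electronic energy between the separate, relaxed molecules of the two sides at ωB97M-V/def2-TZVP//B3LYP-D3(BJ)/def2-SVP in the gas phase. As for the energy of the whole step, the blind forecast of -40.0 kcal/mol for the reaction energy in electronic energy between the separate, relaxed molecules of the two sides at ωB97M-V/def2-TZVP//B3LYP-D3(BJ)/def2-SVP in the gas phase turned out 11.9 kcal/mol too high.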